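The two reactants are `O[CH:6]=[O:3]` and `C/[CH:7]=[CH:9]\N`. In the first, C6 carries a hydroxyl group and a hydrogen and is doubly bonded to O3. In the second, the double bond C9-C7 has a methyl group on C7 and an amino group on C9, the two groups on the same side as drawn. The product `C[CH:7]1[CH:6](O)[O:3][CH:9]1N` keeps each of these groups on its atom: the hydroxyl group on C6, the methyl group on C7, the amino group on C9. Two new bonds appear in it. C7-C6 forms between the methyl-bearing carbon and the carbon of the acid, and C9-O3 forms between the amino-bearing carbon and the carbonyl oxygen. C9-C7 drops to a single bond, and C6-O3 drops to a single bond as well. At the saddle point the reacting atoms C6, O3, C9 and C7 form a ring of four atoms.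

How high does this saddle point lie above the two molecules, and how does the answer move when the level of theory is changed while the geometries are kept? On the convention for the energies, what follows is electronic energy at B3LYP-D3(BJ)/def2-SVP in the gas phase wherever nothing else is named, with each barrier counted from the separated molecules. The geometries of the saddle point and of the minima on both sides come from that level, and for the step the calculation gives a barrier of 37.3 kcal/mol in electronic energy above the separated molecules at B3LYP-D3(BJ)/def2-SVP in the gas phase. Every other level is a single point on these geometries. The same functional and basis set with the correction term left out come next, and here the calculation gives a barrier of 42.3 kcal/mol in electronic energy above the separated molecules at B3LYP/def2-SVP//B3LYP-D3(BJ)/def2-SVP in the gas phase; going from B3LYP-D3(BJ)/def2-SVP to B3LYP/def2-SVP//B3LYP-D3(BJ)/def2-SVP, in electronic energy in the gas phase, raises the barrier, counted from the separated molecules, by 5.0 kcal/mol. What does a different functional with the other basis set give? The calculation gives a barrier of 35.6 kcal/mol in electronic energy above the separated molecules at M06-2X/def2-TZVP//B3LYP-D3(BJ)/def2-SVP in the gas phase, and going from B3LYP-D3(BJ)/def2-SVP to M06-2X/def2-TZVP//B3LYP-D3(BJ)/def2-SVP, in electronic energy in the gas phase, lowers the barrier, counted from the separated molecules, by 1.7 kcal/mol. The third functional uses that same basis set, and with it the calculation gives a barrier of 34.9 kcal/mol in electronic energy above the separated molecules at ωB97M-V/def2-TZVP//B3LYP-D3(BJ)/def2-SVP in the gas phase. Against the level of the geometries, going from B3LYP-D3(BJ)/def2-SVP to ωB97M-V/def2-TZVP//B3LYP-D3(BJ)/def2-SVP, in electronic energy in the gas phase, lowers the barrier, counted from the separated molecules, by 2.4 kcal/mol.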